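Let us begin with what we have on the board: `O=[S:7]1(=O)[CH2:3][CH:6]=[CH:1][C@H:8]1F`. The ring has five atoms, S7, C3, C6, C1 and C8, in that order around it. S7 carries its two oxygens and is bonded to both C3 and C8. C3 is a plain methylene, with nothing on it but its two hydrogens. C8 bears one fluorine and one hydrogen, and it is the only stereocentre in the drawing. Between these two carbons stand C6 and C1, each with one hydrogen and joined by the double bond of the ring. C6 is the neighbour of C3, and C1 is the neighbour of C8.

Now the bonds. C3-S7 breaks and C8-S7 breaks, and S7 leaves with its oxygens as `O=S=O`. In the carbon chain that stays behind, C3-C6 rises to a double bond, C1-C8 rises to a double bond, and C6-C1 drops to a single bond. That list is the same for both paths, and the fork lies in the diene that remains. One path is `O=[S:7]1(=O)[CH2:3][CH:6]=[CH:1][C@H:8]1F>>O=[S:7]=O.F/[CH:8]=[CH:1]/[CH:6]=[CH2:3]`, which ends in the E-alkene `C=C/C=C/F`. The other is `O=[S:7]1(=O)[CH2:3][CH:6]=[CH:1][C@H:8]1F>>O=[S:7]=O.F/[CH:8]=[CH:1]\[CH:6]=[CH2:3]`, which ends in the Z-alkene `C=C/C=C\F`.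

The forecaster pictured the difference as the sense of rotation at C8, with the fluorine swinging outward to give the E-alkene and inward toward C3 to give the Z-alkene. The forecaster reasoned that inward rotation would bring the fluorine close to the inward hydrogen on C3. It reasoned that outward rotation would let a filled fluorine orbital overlap with the developing pi system in a stabilising way. It argued that inward rotation would place that orbital in a destabilising interaction with the breaking bond. The forecaster expected that the E-alkene path would have the lower barrier and that the Z-alkene path would carry a penalty.

Unless something else is named, an energy here is an electronic energy at ωB97M-V/def2-TZVP on geometries from B3LYP-D3(BJ)/def2-SVP in the gas phase, and a barrier is counted from the reactant at its lowest located minimum. The blind forecast that the E-alkene path would have the lower barrier holds: the barrier in electronic energy above the reactant at its lowest located minimum at ωB97M-V/def2-TZVP//B3LYP-D3(BJ)/def2-SVP in the gas phase on the Z-alkene path, 31.9 kcal/mol, is higher than that on the E-alkene path, 29.2 kcal/mol. Side by side, the barrier in electronic energy above the reactant at its lowest located minimum at ωB97M-V/def2-TZVP//B3LYP-D3(BJ)/def2-SVP in the gas phase of the E-alkene path lies 2.7 kcal/mol below that of the Z-alkene path. The E-alkene path is favoured over the Z-alkene path, of the paths computed. As for the size of that gap, the blind forecast of 4.0 kcal/mol for the gap by which the E-alkene path would lie below the other, both barriers taken in electronic energy above the reactant at its lowest located minimum at ωB97M-V/def2-TZVP//B3LYP-D3(BJ)/def2-SVP in the gas phase, came out 1.3 kcal/mol too large, which counts as a hit.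

Before we go to the two saddle points, we fix one convention: bond orders are Wiberg bond orders in the IAO basis and charges are IAO charges, at B3LYP-D3(BJ)/def2-SVP. Along the reaction coordinate, the transition state is central in both paths. At the methylene end we look at C3-S7: the share of its change in bond order that C3-S7 has made at the E-alkene transition state, 41%, is smaller than that at the Z-alkene transition state, 47%. What about the other carbon-sulfur bond, and the atoms C3 and S7? The two paths are about the same in the share of its change in bond order that C8-S7 has made, the charge on C3 and the charge on S7, all at the transition state. The atom that bears the fluorine remains, and here the calculation has 0.12 e on C8 at the E-alkene transition state and 0.10 e on C8 at the Z-alkene transition state.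

Then we look past the saddle points to the two sides of the reaction, with the diene and sulfur dioxide apart from each other: the reaction energy in electronic energy between the separate, relaxed molecules of the two sides at ωB97M-V/def2-TZVP//B3LYP-D3(BJ)/def2-SVP in the gas phase on the Z-alkene path, 10.8 kcal/mol, and that on the E-alkene path, 11.2 kcal/mol, are about the same. We finish on the board with the barriers from the method that supplied the geometries: the barrier in electronic energy above the reactant at its lowest located minimum at B3LYP-D3(BJ)/def2-SVP in the gas phase on the Z-alkene path, 17.5 kcal/mol, is higher than that on the E-alkene path, 14.8 kcal/mol.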